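Let us put on the board what the forecaster could see, and what it could not. It had the drawn structures, `CNO` on the left, `C=[NH+][O-]` and `[H][H]` on the right. It had the list of bonds that change, the method and the medium. It had no energy, no length and no bond order from the calculation.

With labels the step is `[OH:6][NH:3][CH3:7]>>[O-:6][NH+:3]=[CH2:7].[H][H]`. We read it off together. H6 sits on O6, H7 is one of the hydrogens on C7, and N3 joins O6 to C7. O6-H6 breaks and C7-H7 breaks. H6-H7 forms, and that pair of hydrogens leaves as its own molecule. C7-N3 rises to a double bond. In the product as drawn, N3 carries the positive formal charge and O6 the negative one. The reacting atoms H6, O6, N3, C7 and H7 close a ring of five atoms at the transition state.

Now the forecaster's line of thought. The forecaster reasoned that this ring should make the step easier than an elimination through a tighter ring. It thought that two strong bonds to hydrogen would still have to be given up in one step, and that the charge-separated product would lie above the neutral reactant. The forecaster concluded that the barrier should be high. The forecaster inferred that a step of this kind should have a late transition state, with both breaking bonds expected to be considerably stretched. It reasoned that H7 would have to leave with hydride character, so C7-H7 should be the more advanced of the two. O6-H6 was thought to stretch less on the way, although the forecaster judged it the more easily broken bond.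

So much for the reasoning from the drawing. We turn to the optimised structures, and we begin with geometry. On the carbon side we start from a C7-H7 distance of 1.12 Å at the reactant end of the path. The saddle point has a C7-H7 distance of 1.68 Å at the transition state. The forecast of 1.50 Å for C7-H7 was 0.18 Å too short.

Next we walk round the ring to the oxygen side. There the starting structure shows an O6-H6 distance of 0.98 Å at the reactant end of the path. Going on to the saddle point, we find an O6-H6 distance of 1.37 Å at the transition state. For this length, the forecast of 1.25 Å for O6-H6 was 0.12 Å too short, which counts as a hit.

What of the two hydrogens themselves? The calculation places them at an H6-H7 distance of 0.97 Å, and the free molecule ends with an H6-H7 distance of 0.76 Å at the product end of the path.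

Lengths are one way of asking how far the ring has come, and bond orders are another. A word on definitions before we use them: the charges are IAO charges and the bond orders are of Wiberg's kind, in the IAO basis, at B3LYP-D3(BJ)/def2-SVP. On that scale, C7-H7 stands at 62% of its change in bond order at the transition state. Moving on, O6-H6 stands at 56% of its change in bond order, and H6-H7 stands at 53% of its change in bond order. Over the set, the three forming and breaking bonds have made 57% of their change in bond order on average. On the question of where the saddle point sits along the path, the blind forecast that the transition state would be late does not hold: the saddle point is central.

That leaves the height of the climb, which we kept for the end. Our convention goes on the board once: unless something else is named, an energy here is an electronic energy at ωB97M-V/def2-TZVP on geometries from B3LYP-D3(BJ)/def2-SVP in the gas phase, and a barrier is counted from the minimum at the reactant end of the path. For this elimination of the two hydrogens through the ring, the computed result is a barrier of 58.8 kcal/mol in electronic energy above the minimum at the reactant end of the path at ωB97M-V/def2-TZVP//B3LYP-D3(BJ)/def2-SVP in the gas phase. Against that number, the blind forecast of 70.0 kcal/mol for the barrier in electronic energy above the minimum at the reactant end of the path at ωB97M-V/def2-TZVP//B3LYP-D3(BJ)/def2-SVP in the gas phase was 11.2 kcal/mol too high.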